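The cyclopropyl member: `C[Si:1](C)(C)[CH2:2][C:4](C1CC1)=[O:7]>>C[Si:1](C)(C)[O:7][C:4](C1CC1)=[CH2:2]`. The dimethoxymethyl member: `COC(OC)[C:4](=[O:7])[CH2:2][Si:1](C)(C)C>>COC(OC)[C:4]([O:7][Si:1](C)(C)C)=[CH2:2]`.

The two reactions drawn here belong to one class: read from left to right, each is a 1,3-shift of a silyl group from carbon to oxygen.

Both reactions share one reacting core. Each reactant is a ketone in which the carbonyl carbon C4 is double-bonded to the oxygen O7 and singly bonded to the methylene carbon C2, and C2 in turn carries a trimethylsilyl group through its silicon atom Si1. In both reactions the Si1-O7 bond forms and the Si1-C2 bond breaks. As drawn, C2-C4 rises to a double bond and C4-O7 drops to a single bond. The three methyl groups on silicon stay as they are.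

The one group that differs stands on C4. In the cyclopropyl member it is a three-membered carbon ring, attached through one of its ring carbons; in the dimethoxymethyl member it is a single carbon bearing one hydrogen and two methoxy groups. C4 itself forms no new bond and breaks none. It stands next to C2 and O7, the two atoms that each lose or gain a bond to silicon, and the varied group is attached directly to it. The products are silyl enol ethers: O7 now carries the trimethylsilyl group and links it to C4, which holds the varied group and is double-bonded to C2, a methylene end.

One set of geometries, from B3LYP-D3(BJ)/def2-SVP, serves both kinds of energy, and the harmonic frequencies come from there too; the level B3LYP-D3(BJ)/def2-SVP and the gas phase apply to every barrier here; which barrier is the lower is said only for gaps over 1.0 kcal/mol; a barrier means, for both members, the height above the reactant at its lowest located minimum; the free energies are for 298.15 K, each molecule taken as an ideal gas at 1 atm.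

In electronic energy one finds a barrier of 34.1 kcal/mol for the cyclopropyl member and of 39.0 kcal/mol for the dimethoxymethyl member: the cyclopropyl member has the lower barrier, by 4.9 kcal/mol.

In free energy, the cyclopropyl member has a barrier of 34.3 kcal/mol and the dimethoxymethyl member one of 37.7 kcal/mol: the cyclopropyl member has the lower barrier, by 3.4 kcal/mol.

The change from electronic energy to free energy moves the cyclopropyl member's barrier by +0.2 kcal/mol and the dimethoxymethyl member's by -1.3 kcal/mol; taken as the dimethoxymethyl member's barrier less the cyclopropyl member's, the gap is +4.9 kcal/mol in electronic energy and +3.4 kcal/mol in free energy, a move of 1.5 kcal/mol.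

Taking the counted pairs of the class together, 196 pairs of 185 reactions, barriers move by 0.4 kcal/mol in the median, gaps by 0.5 kcal/mol, each taken without its sign; in eight of ten pairs the gap moves by 0.9 kcal/mol at most; of the 127 pairs whose gap is called in electronic energy, the order in free energy is the same in 105, the reverse in none and too close to call in 22; this pair is one of those counted.

With a further pair of the class in view, the gap in free energy is usually found within 0.9 kcal/mol of the gap in electronic energy; a single barrier moves no further here than a gap: 0.4 kcal/mol in the median against 0.5 kcal/mol; the 0.9 kcal/mol comes from the spread of the gaps' moves and says nothing of the error of the harmonic treatment.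

With 1.5 kcal/mol, the move of this pair's gap lies beyond the allowance of 0.9 kcal/mol; and the order stands: the lower barrier is the cyclopropyl member's in electronic energy and in free energy.

How often such an estimate holds was counted on some computed cases of the class; for further cases it may hold less often.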